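In `CO[C:4]1=[C:6](c2ccccn2)[C@H:1]2CC[C@@H:7]1[C:3]2=[O:2]>>CO[C:4]1=[CH:7]CC[CH:1]=[C:6]1c1ccccn1.[C-:3]#[O+:2]`, the bonds to be broken are C1-C3 and C7-C3, and no bond has to be made between atoms that start apart. The step drawn here, read from left to right, is a cheletropic loss of carbon monoxide from a cyclic ketone to a diene. The reactant `CO[C:4]1=[C:6](c2ccccn2)[C@H:1]2CC[C@@H:7]1[C:3]2=[O:2]` is a bicyclic ketone: a six-membered carbon ring in which the carbonyl carbon C3 spans the opposite atoms C1 and C7 as a one-carbon bridge. Two paths within that ring link C1 and C7: the alkene carbons C6 and C4 on one side, two methylene groups on the other. C4 bears a methoxy group, and C6 bears a pyridyl group, attached through the ring carbon next to the pyridine nitrogen. C1 and C7 each carry one hydrogen. The carbonyl unit departs as carbon monoxide `[C-:3]#[O+:2]`, in which C3-O2, a double bond in the ketone, is drawn as a triple bond, with a formal negative charge on C3 and a formal positive charge on O2. The other product is the diene `CO[C:4]1=[CH:7]CC[CH:1]=[C:6]1c1ccccn1`. C1-C6 rises to a double bond, C4-C7 rises to a double bond, and C6-C4 drops to a single bond. C1 and C7 are the termini of the diene, and C4 and C6 are its inner carbons. One level serves throughout, B3LYP-D3(BJ)/def2-SVP, and the energies are electronic; the geometries are those optimised in the gas phase, and a solvent model enters by single-point energies on them; each barrier stands above the reactant at its lowest located minimum. The barrier of this step is 36.1 kcal/mol in the gas phase, 37.6 kcal/mol in a conductor-like polarizable continuum model of toluene; that makes a shift of +1.5 kcal/mol. With 453 steps of this class counted, the shift of the barrier has +1.1 kcal/mol as its median and +0.6 kcal/mol to +1.4 kcal/mol as the span of eight in ten; this step is one of the counted; it lies above that span. For a further step that belongs to this class, add 1.1 kcal/mol to the value in the gas phase, and the result estimates that step's barrier in the conductor-like model of toluene, in most cases within 0.5 kcal/mol, the farthest that the span runs from its median; the margin is on the shift alone, not on how true the continuum model is. Taking this step as the case, 36.1 kcal/mol plus 1.1 kcal/mol is 37.2 kcal/mol, beside 37.6 kcal/mol computed in the conductor-like model of toluene; the two lie 0.4 kcal/mol apart, inside the margin; without the 1.1 kcal/mol of the rule the gap is 1.5 kcal/mol; a step past the span's end nearer the median may still be inside the margin, which goes by the longer side.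

How often such an estimate holds was counted on some computed cases of the class; for further cases it may hold less often.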